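In `CC(C)(C)/[N:4]=[CH:8]/[CH:1]=[N+:9]=[N-:2]>>CC(C)(C)[n:4]1[cH:8][cH:1][n:9][n:2]1` the bond to be made is N4-N2, the one new bond of the step. No bond breaks outright: every pair of atoms bonded in the reactant stays bonded in the product. The other changes are changes of order. N4-C8 is drawn as a double bond in the reactant and drops to a single bond in the ring. C8-C1 is a single bond in the reactant and gains double-bond character, while C1-N9 is drawn as a double bond in the reactant and drops to a single bond in the ring. N9-N2 is a double bond of the diazo group in the reactant and becomes a ring bond between two nitrogens in the product. Read along the chain, the reactant is an imine joined to a diazo group. The tert-butyl group stands on the imine nitrogen N4, C8 is the imine carbon, and C1 is the diazo carbon; C8 and C1 each carry one hydrogen. N9 is the middle nitrogen of the diazo group, with a formal positive charge, and N2 is its terminal nitrogen, with a formal negative charge. The atoms N4, C8, C1, N9 and N2 therefore make an open chain with a nitrogen at each end, and a bond between the two ends closes a five-membered ring. The product is a triazole: three adjacent nitrogens, N4, N2 and N9, and two carbons, C1 and C8, with the tert-butyl group still on N4. Nothing leaves, so reactant and product are isomers. The formal charges of the reactant are gone in the product, which as drawn carries none. How high is the barrier on the way from the open chain to the ring?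

Each number in a solvent rests on single points at the gas-phase geometries, in electronic energy at B3LYP-D3(BJ)/def2-SVP, and is set against the gas phase; the barrier is counted from the minimum at the reactant end of the path; up to 0.5 kcal/mol counts as about the same. For the closure of the chain to the triazole the calculation finds a barrier of 6.5 kcal/mol in the gas phase. In acetonitrile the conductor-like model raises the barrier by 0.4 kcal/mol and SMD lowers it by 0.2 kcal/mol: both count as about the same as in the gas phase. In toluene the conductor-like model raises the barrier by 0.3 kcal/mol and SMD lowers it by 0.5 kcal/mol: both count as about the same as in the gas phase. Acetonitrile and toluene leave the barrier about where the other does, 0.1 kcal/mol apart, both in the conductor-like model. The charges are IAO charges. The labelled atoms are the five chain atoms as drawn, the imine nitrogen N4, the imine carbon C8, the diazo carbon C1, the middle nitrogen N9 and the terminal nitrogen N2, and the bonds that change at them are N4-N2, N4-C8, C8-C1, C1-N9 and N9-N2. Signs aside, the labelled atoms bear 0.21 e less charge at the transition state than at the reactant end of the path. Of every 100 steps computed alike whose labelled atoms bear over 0.10 e less charge, signs aside, at the transition state, acetonitrile in the conductor-like model lowers the barrier in 31, leaves it about the same in 36 and raises it in 33: this step is one of the 36 with about the same barrier; in SMD acetonitrile leaves this step's barrier about the same.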